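In the step `COC(OC)[C:2]1=[CH:9][CH2:8][O:1][S@@:5](=O)[CH2:3]1>>COC(OC)[C:2]([CH:9]=[CH2:8])=[CH2:3].O=[S:5]=[O:1]`, the dimethoxymethyl group sits on C2, next to both C3 and C9, and S5 carries a further oxygen, drawn with a double bond and standing outside the ring.

As drawn, from left to right, this step is a retro-hetero-Diels-Alder loss of sulfur dioxide from a sultine to a diene.

What does the reactant look like? It is a ring of six atoms as drawn, running from C2 through C9, C8, O1, S5 and C3 back to C2. C2-C9 is the one carbon-carbon double bond in that ring, and C9 bears a single hydrogen. C8 and C3 are both methylene carbons: C8 stands between C9 and O1, and C3 stands between C2 and S5.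

Which bonds are lost? C3-S5 breaks, and C8-O1 breaks. These are the two links between the carbon chain and the sulfur-oxygen unit.

What happens to the bonds that remain between the reacting atoms? C2-C9 drops to a single bond. C3-C2 rises to a double bond, C9-C8 rises to a double bond, and O1-S5 rises to a double bond.

What comes out? The ring is gone, and there are two molecules, `[CH2:8]=[CH:9][C:2](=[CH2:3])C(OC)OC` and `O=[S:5]=[O:1]`. C3 and C8 are now the methylene ends of an open diene, and S5 bears two double-bonded oxygens.

Both barriers count from the reactant at its lowest located minimum, at B3LYP-D3(BJ)/def2-SVP, with geometries and harmonic frequencies of that level, as an ideal gas at 298.15 K and 1 atm; in this class one molecule passes through the saddle point. The transition state computed for this step is the exo one; the endo one lies lower in energy. The Gibbs free energy of activation is the electronic barrier plus the changes in zero-point energy and thermal enthalpy, plus the entropy term, which is minus the temperature times the change in entropy. -2.1 kcal/mol: that is the correction of this step, whose barrier is 22.5 kcal/mol in electronic energy and 20.4 kcal/mol in free energy. Taken alone the entropy term amounts to -0.6 kcal/mol; with one molecule, translation is kept and rotation nearly so, and what changes is vibration. Counted over 324 of the class's steps, the correction has a median of -1.9 kcal/mol; the middle four fifths reach from -2.3 kcal/mol to -1.2 kcal/mol; the step told here lies inside that range. A margin of 0.7 kcal/mol around the electronic barrier less 1.9 kcal/mol took in at least four in five of these steps: keep it for a further step. Tried on this step: 22.5 kcal/mol with 1.9 kcal/mol taken off comes to 20.6 kcal/mol; the calculation gives 20.4 kcal/mol: 0.2 kcal/mol off, inside the margin.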